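The bonds to be made and broken stand in the labelled reaction as drawn: `Cl[C:6]1=[C:2](Oc2ccccc2)[O:10][C:9](=[O:5])[C:7]1=[O:3]>>[O+:5]#[C-:9].Cl[C:6]([C:2](Oc1ccccc1)=[O:10])=[C:7]=[O:3]`. As drawn, from left to right, this step is a loss of carbon monoxide from a furan-2,3-dione to an alpha-oxoketene.

The reactant is built on a five-membered ring of C6, C2, O10, C9 and C7, in which O10 is the one ring oxygen. C9 lies between O10 and C7 and carries O5 outside the ring as a carbonyl oxygen. C7 lies between C9 and C6 and carries O3 outside the ring, also as a carbonyl oxygen. C6 bears the chlorine atom and is joined to C2 by the double bond of the ring. C2 bears the phenoxy group and is bonded to O10. The phenyl ring of that group has no bond among those that change.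

Two bonds break: O10-C9 and C9-C7. Both belong to C9, and with both gone C9 and O5 stand apart from the rest as carbon monoxide, a molecule of two atoms. No bond forms between atoms that were unconnected in the reactant. Every further change lies between atoms already bonded to each other. C9-O5 rises to a triple bond. O10-C2 rises to a double bond, and C2, still bearing the phenoxy group, is now the carbonyl carbon of an ester group. C6-C2 drops to a single bond. C7-C6 rises to a double bond, and C7 now carries two double bonds, one to C6 and one to O3, as the central carbon of the ketene unit. C7-O3 is drawn as a double bond on both sides of the arrow. C6 retains its chlorine atom, and the second product is an open chain.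

B3LYP-D3(BJ)/def2-SVP for energies, geometries and harmonic frequencies alike, an ideal gas at 298.15 K and 1 atm; in this class one molecule passes through the saddle point, and barriers count from the reactant at its lowest located minimum. A Gibbs free energy of activation adds to the electronic barrier the changes in zero-point energy, thermal enthalpy and, times minus the temperature, entropy. In electronic energy 21.1 kcal/mol, in free energy 17.5 kcal/mol: this reaction's correction comes to -3.6 kcal/mol. One molecule keeps its translation and nearly all its rotation: the entropy term alone comes to -1.7 kcal/mol. Over 313 counted reactions of the class: a median of -4.0 kcal/mol, -4.5 kcal/mol to -3.2 kcal/mol for four in five; here it lies inside that range. A margin of 0.8 kcal/mol around the electronic barrier less 4.0 kcal/mol took in at least four in five of these reactions: keep it for a further reaction. For this reaction the median correction gives 17.1 kcal/mol, the computed barrier 17.5 kcal/mol: a gap of 0.4 kcal/mol, inside the margin.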